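What does "the barrier" mean for this ring closure, and how high is it?

Let us look first at what sits around the reacting atoms in `CC[C:1](/[CH:6]=[N:8]/c1cccc(C#N)c1)=[N+:3]=[N-:5]>>CC[c:1]1[cH:6][n:8](-c2cccc(C#N)c2)[n:5][n:3]1`. On the left, C1 carries an ethyl group and the diazo nitrogens N3 and N5, with N5 at the end of the chain. Next to C1 stands C6, which bears one hydrogen and is double-bonded to N8. N8 carries a benzene ring with a cyano group in the meta position. On the right, C1, C6, N8, N5 and N3 make up a five-membered ring. The one bond that forms is N8-N5, and C6-C1 gains double-bond character. The step drawn here, read from left to right, is a ring closure of an alpha-diazoimine to a 1,2,3-triazole.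

Before any numbers, think about what the structures suggest. One would expect an easy closure, since the diazo group should be a high-energy unit and the ring that forms should be aromatic. The forecaster reasoned that the lone pair of N8 would attack the terminal nitrogen N5. The forecaster thought that the aryl group and its cyano group would blunt the nucleophilicity of N8 and raise the barrier somewhat. The forecaster expected a strongly negative reaction energy because a diazo compound becomes an aromatic triazole.

Now we can put a figure on the climb. Here the level is ωB97M-V/def2-TZVP//B3LYP-D3(BJ)/def2-SVP in the gas phase, energies are told in electronic energy and a barrier is measured from the minimum at the reactant end of the path, save where something else is named. The calculation gives a barrier that comes to 9.4 kcal/mol in electronic energy above the minimum at the reactant end of the path at ωB97M-V/def2-TZVP//B3LYP-D3(BJ)/def2-SVP in the gas phase. The blind forecast of 13.0 kcal/mol for the barrier in electronic energy above the minimum at the reactant end of the path at ωB97M-V/def2-TZVP//B3LYP-D3(BJ)/def2-SVP in the gas phase lies 3.6 kcal/mol over the calculated value.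

That is one saddle point, and it can be quoted in several ways. The first correction brings a barrier that comes to 9.2 kcal/mol in electronic energy with zero-point energy above the minimum at the reactant end of the path at ωB97M-V/def2-TZVP//B3LYP-D3(BJ)/def2-SVP in the gas phase.

The enthalpy of activation is the difference in heat content between the saddle point and the reactant minimum, with vibrational and thermal terms included. For this step we find a barrier that comes to 8.6 kcal/mol in enthalpy above the minimum at the reactant end of the path at ωB97M-V/def2-TZVP//B3LYP-D3(BJ)/def2-SVP in the gas phase. Free energy comes next, as a barrier that comes to 10.0 kcal/mol in free energy (harmonic, 1 atm) above the minimum at the reactant end of the path at ωB97M-V/def2-TZVP//B3LYP-D3(BJ)/def2-SVP in the gas phase. Treating the low modes differently gives a barrier that comes to 9.8 kcal/mol in free energy (low modes after Grimme, 1 atm) above the minimum at the reactant end of the path at ωB97M-V/def2-TZVP//B3LYP-D3(BJ)/def2-SVP in the gas phase. With the other standard state, the harmonic treatment gives a barrier that comes to 10.0 kcal/mol in free energy (harmonic, 1 M) above the minimum at the reactant end of the path at ωB97M-V/def2-TZVP//B3LYP-D3(BJ)/def2-SVP in the gas phase. The low-mode treatment then gives a barrier that comes to 9.8 kcal/mol in free energy (low modes after Grimme, 1 M) above the minimum at the reactant end of the path at ωB97M-V/def2-TZVP//B3LYP-D3(BJ)/def2-SVP in the gas phase.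

Now keep the geometries and change the method. With the saddle point and the minima on both sides kept as optimised at B3LYP-D3(BJ)/def2-SVP, the barrier in electronic energy above the minimum at the reactant end of the path in the gas phase comes to 7.3 kcal/mol at B3LYP-D3(BJ)/def2-SVP, 7.0 kcal/mol at B3LYP-D3(BJ)/6-31G(d), 11.2 kcal/mol at M06-2X/6-311+G(d,p), 8.5 kcal/mol at PBE0-D3(BJ)/def2-TZVP and 9.4 kcal/mol at ωB97M-V/def2-TZVP. Let us take the other levels one at a time. With B3LYP-D3(BJ)/def2-SVP as the reference, B3LYP-D3(BJ)/6-31G(d)//B3LYP-D3(BJ)/def2-SVP moves the barrier, counted from the minimum at the reactant end of the path, by no more than 0.3 kcal/mol, in electronic energy in the gas phase: the two values count as about the same. Next, with B3LYP-D3(BJ)/def2-SVP as the reference, M06-2X/6-311+G(d,p)//B3LYP-D3(BJ)/def2-SVP gives a barrier, counted from the minimum at the reactant end of the path, that is 3.9 kcal/mol higher, in electronic energy in the gas phase. Then, with B3LYP-D3(BJ)/def2-SVP as the reference, PBE0-D3(BJ)/def2-TZVP//B3LYP-D3(BJ)/def2-SVP gives a barrier, counted from the minimum at the reactant end of the path, that is 1.2 kcal/mol higher, in electronic energy in the gas phase.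

Continuum solvent models come at the end of this survey. The barrier, counted from the minimum at the reactant end of the path, moves by 0.9 kcal/mol on the way from the gas phase into a conductor-like polarizable continuum model of acetonitrile, at B3LYP-D3(BJ)/def2-SVP, in electronic energy: the two values count as about the same. Also, the barrier, counted from the minimum at the reactant end of the path, moves by 0.2 kcal/mol on the way from the gas phase into the SMD (solvation model based on density) continuum model of acetonitrile, at B3LYP-D3(BJ)/def2-SVP, in electronic energy: the two values count as about the same. Then, the barrier, counted from the minimum at the reactant end of the path, moves by 0.5 kcal/mol on the way from the gas phase into a conductor-like polarizable continuum model of toluene, at B3LYP-D3(BJ)/def2-SVP, in electronic energy: the two values count as about the same. Finally, the barrier, counted from the minimum at the reactant end of the path, moves by 0.3 kcal/mol on the way from the gas phase into the SMD (solvation model based on density) continuum model of toluene, at B3LYP-D3(BJ)/def2-SVP, in electronic energy: the two values count as about the same.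

Where does the step lead? The path ends on a -18.9 kcal/mol reaction energy in electronic energy between the minima at the two ends of the path at B3LYP-D3(BJ)/def2-SVP in the gas phase. The same two minima carry a -23.7 kcal/mol reaction energy in electronic energy between the minima at the two ends of the path at ωB97M-V/def2-TZVP//B3LYP-D3(BJ)/def2-SVP in the gas phase. The blind forecast of -33.0 kcal/mol for the reaction energy in electronic energy between the minima at the two ends of the path at ωB97M-V/def2-TZVP//B3LYP-D3(BJ)/def2-SVP in the gas phase lies 9.3 kcal/mol under the calculated value.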